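Look at the two structures before anything else. The diazo compound `CC[C:3](C)=[N+:7]=[N-:1]` has a carbon, C3, that carries an ethyl group and a methyl group and is joined to N7, which in turn is joined to the terminal nitrogen N1. The other molecule, `[CH2:5]=[CH2:2]`, has two methylene ends, C5 and C2, with nothing but hydrogen on them. What has to happen? C3-C5 forms and N1-C2 forms, and the result is the ring compound `CC[C@@:3]1(C)[CH2:5][CH2:2][N:1]=[N:7]1`, in which C3 bears four carbon or nitrogen neighbours and no hydrogen.

How high would you put the barrier from the drawing alone? The forecaster reasoned that the two alkyl groups make C3 richer in electrons, which should help the attack on the alkene. It also thought that a carbon with two alkyl groups would pay for its approach to the hydrogens on C5. The forecaster argued that the alkene has no activating group, so the barrier should lie above that of the unsubstituted parent dipole. For the reaction energy the forecaster reasoned that two pi bonds are traded for two sigma bonds, so a strong release of energy was expected. It thought that the ring and the quaternary carbon would trim that release somewhat.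

Now a convention, said once: what follows is electronic energy at ωB97M-V/def2-TZVP on geometries from B3LYP-D3(BJ)/def2-SVP in the gas phase wherever nothing else is named, with each barrier counted from the separated molecules. For this saddle point, where the reacting atoms form a ring of five, the calculation gives a barrier in electronic energy above the separated molecules at ωB97M-V/def2-TZVP//B3LYP-D3(BJ)/def2-SVP in the gas phase that comes to 11.2 kcal/mol. On the height of the climb, the blind forecast of 18.0 kcal/mol for the barrier in electronic energy above the separated molecules at ωB97M-V/def2-TZVP//B3LYP-D3(BJ)/def2-SVP in the gas phase was 6.8 kcal/mol too high. Across the whole step you get a -44.5 kcal/mol reaction energy in electronic energy between the separate, relaxed molecules of the two sides at ωB97M-V/def2-TZVP//B3LYP-D3(BJ)/def2-SVP in the gas phase. The blind forecast of -38.0 kcal/mol for the reaction energy in electronic energy between the separate, relaxed molecules of the two sides at ωB97M-V/def2-TZVP//B3LYP-D3(BJ)/def2-SVP in the gas phase was 6.5 kcal/mol too high.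

Is that number the barrier? It is one of several. Zero-point energy is the vibrational energy that a molecule keeps even in its lowest vibrational state. With it included you have a barrier in electronic energy with zero-point energy above the separated molecules at ωB97M-V/def2-TZVP//B3LYP-D3(BJ)/def2-SVP in the gas phase that comes to 13.1 kcal/mol. The next kind of energy yields a barrier in enthalpy above the separated molecules at ωB97M-V/def2-TZVP//B3LYP-D3(BJ)/def2-SVP in the gas phase that comes to 11.9 kcal/mol. What does the free energy do? Going from electronic energy to free energy (low modes after Grimme, 1 atm) at B3LYP-D3(BJ)/def2-SVP in the gas phase raises the barrier, counted from the separated molecules, by 13.5 kcal/mol. The same saddle point then stands at a barrier in free energy (low modes after Grimme, 1 atm) above the separated molecules at ωB97M-V/def2-TZVP//B3LYP-D3(BJ)/def2-SVP in the gas phase that comes to 24.7 kcal/mol. Change the standard state and you read a barrier in free energy (low modes after Grimme, 1 M) above the separated molecules at ωB97M-V/def2-TZVP//B3LYP-D3(BJ)/def2-SVP in the gas phase that comes to 22.8 kcal/mol.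

And from where do you count? The two molecules form a complex on their way in, and from that starting point the computed value is a barrier in electronic energy above the complex of the two partners at ωB97M-V/def2-TZVP//B3LYP-D3(BJ)/def2-SVP in the gas phase that comes to 13.4 kcal/mol.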